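`C[C:3]#[CH:9].Fc1ccccc1[S:4][OH:2]>>C[C:3](=[CH2:9])[S@:4](c1ccccc1F)=[O:2]`

`C[C:3]#[CH:9].C1CCC([S:4][OH:2])C1>>C[C:3](=[CH2:9])[S@:4](C1CCCC1)=[O:2]`

Taken from left to right as drawn, the one reaction is a syn addition of a sulfenic acid to an alkyne over five centres, giving the vinyl sulfoxide and so is the other.

The 2-fluorophenyl member and the cyclopentyl member share the same alkyne and the same labelled reacting atoms. On the left-hand side of each stand two molecules: the alkyne, with C3 carrying a methyl group and C9 at the terminal position, and a sulfenic acid, in which S4 is bonded to O2 and O2 carries H2. The right-hand side of each is one molecule, the vinyl sulfoxide, in which C9 is a methylene end. Two bonds are new on the right-hand side, C9-H2 and C3-S4, and one is gone, O2-H2. The bond between C9 and C3 is drawn triple on the left-hand side and double on the right-hand side, and the sulfur-oxygen bond is drawn single on the left-hand side and double on the right-hand side. The one changed group is the substituent on S4. The 2-fluorophenyl member has a benzene ring there, joined through a ring carbon whose neighbour in the ring bears fluorine. The cyclopentyl member has a saturated five-membered ring, joined through one of its carbons. On both sides of each reaction, this group sits directly on S4, an atom whose bonds change.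

Structures are not part of the comparison: reactants and products are those of B3LYP-D3(BJ)/def2-SVP, and so are the harmonic frequencies; the four reaction energies are computed at B3LYP-D3(BJ)/def2-SVP for the gas phase; two reaction energies within 1.0 kcal/mol of each other are too close to call; otherwise the more negative one is named as the lower; a reaction energy is, for both members, the difference between the separate, relaxed molecules of the two sides, left-hand side subtracted from right-hand side; a molecule's zero-point-corrected energy takes in, beside the electronic energy, the energy that its harmonic vibrations keep at absolute zero. For the reaction energy in electronic energy the calculation returns -24.8 kcal/mol for the 2-fluorophenyl member and -27.5 kcal/mol for the cyclopentyl member: the cyclopentyl member is lower in reaction energy by 2.7 kcal/mol. In the zero-point-corrected energy the 2-fluorophenyl member shows a reaction energy of -22.0 kcal/mol, the cyclopentyl member one of -24.6 kcal/mol; the cyclopentyl member's reaction energy is the lower of the two, by 2.6 kcal/mol. The difference, the cyclopentyl member's reaction energy less the 2-fluorophenyl member's, is what a formal exchange would cost or give: the cyclopentyl member's reaction forwards together with the 2-fluorophenyl member's backwards. Between electronic energy and the zero-point-corrected energy the shifts in reaction energy are +2.8 kcal/mol for the 2-fluorophenyl member, +2.9 kcal/mol for the cyclopentyl member; that takes the difference from -2.7 kcal/mol to -2.6 kcal/mol: a change of 0.1 kcal/mol. Within the class (217 counted pairs from 172 reactions), a pair's difference changes by a median of 0.1 kcal/mol, against 2.9 kcal/mol for a reaction energy alone, both as sizes; in eight pairs out of ten the change is 0.2 kcal/mol or less; 144 pairs can be ranked in electronic energy, and in the zero-point-corrected energy the ranking is unchanged in 143, reversed in none and lost, as too close, in 1; this pair is part of that count. If a further pair from the class is to be judged, the difference in electronic energy is kept as the estimate in the zero-point-corrected energy, with 0.2 kcal/mol either way covering eight cases out of ten; in 143 of the 144 ranked pairs the lower member stays the same; the 0.1 kcal/mol of a difference compares with 2.9 kcal/mol for a reaction energy on its own: at least double; the accuracy of the harmonic treatment is not what these counts test. This pair's own difference changes by 0.1 kcal/mol between the two settings, within the rule's 0.2 kcal/mol; and the cyclopentyl member keeps the lower reaction energy from electronic energy to the zero-point-corrected energy.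

How often such an estimate holds was counted on some computed cases of the class; for further cases it may hold less often.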